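Let us put the step on the board: `S=C(N(C1CCCCC1)[C:9](=[O:6])[O:5][C:3](C)(C)[CH3:4])N/N=C/c1cc2ccccc2nc1Cl>>C[C:3](C)=[CH2:4].c12c(cccc2)nc(c(/C=N/NC(N(C2CCCCC2)[C:9](=[O:5])[OH:6])=S)c1)Cl`. The reaction is a loss of isobutene from a tert-butyl carbamate.

The forecaster thought at once of C3, a tertiary centre. It reasoned that such a centre should favour a very asynchronous, ion-pair-like transition state. The forecaster argued that C3 can carry substantial positive charge, with its methyl groups stabilising it. The C3-O5 bond should then stretch far before the proton is fully transferred. The negative charge should spread over O5, C9 and O6.

The forecaster reasoned that the thiocarbonyl group also draws on the lone pair of the nitrogen at C9. That should make the carbamate unit more electron-poor and a better leaving group than a simple ester or carbamate. It should also make O6 somewhat less basic. The forecaster judged that bond heterolysis dominates here, and it concluded that the net effect should be a modest stabilisation. The forecaster thought the remote chloroquinoline hydrazone contributes little beyond a weak inductive pull.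

The forecaster argued that charge separation is costly in the gas phase. It reasoned from tert-butyl esters as its yardstick, and it judged that the better leaving group should take something off. The forecaster expected C3-O5 to be greatly elongated at the transition state. It expected C4-H4 to be only moderately stretched.

Back to the board itself. In the reactant H4 sits on C4, and O5 joins C3 to C9. On the right of the arrow stand isobutene and a carbamic acid, with the former H4 on O6. The cyclohexyl group stays on its nitrogen, and the thiocarbonyl group and the hydrazone chain are the same on both sides. O6-H4 forms, C3-O5 breaks and C4-H4 breaks. C9-O6 turns into a single bond, O5-C9 becomes double, and C3-C4 becomes double.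

What does the calculation say? The source of both energies and geometries is OrbMol v2 (a neural network potential). The potential mimics ωB97M-V in def2-TZVPD. The electronic energies were corrected by a small network taught on like steps at the potential's target DFT level. For everything below, values are gas-phase electronic energy, measured from the path's first minimum.

The step as drawn carries a 9.2 kcal/mol reaction energy between the path's two minima, the products lying together as one complex. The calculation arrives at a 40.4 kcal/mol barrier. The blind forecast of 38.0 kcal/mol for the barrier lies 2.4 kcal/mol under the calculated value. A single initial conformer lies behind the barrier.

Wiberg bond orders are those of GFN2-xTB. Now, how far have the bonds come at the saddle point? We find O6-H4 with a bond order of 0.27 at the transition state, C3-O5 with a bond order of 0.19 and C4-H4 with a bond order of 0.55. On the carbonyl carbon and between the alkene carbons we have C9-O6 with a bond order of 1.38, O5-C9 with a bond order of 1.47 and C3-C4 with a bond order of 1.36.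

Now the lengths. On the oxygen side of H4 we read O6-H4 at 1.41 Å at the saddle and O6-H4 at 0.98 Å at the end of the path.

Then the breaking carbon-oxygen bond. We read C3-O5 at 1.47 Å at the reactant end and C3-O5 at 2.20 Å at the transition state. The guess of 2.40 Å for C3-O5 is 0.20 Å longer than the calculated value.

That leaves the methyl hydrogen. On the carbon side of H4 we read C4-H4 at 1.09 Å at the reactant end and C4-H4 at 1.25 Å in the transition state. The forecast of 1.27 Å for C4-H4 is 0.02 Å longer than the calculated value. Zero-point energy is not part of the electronic energies, while a hydrogen moves in this step.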